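To name the bonds that have to be made and broken, start from the drawing: `COc1ccc([C:7](=[O:2])[Si:1](C)(C)C)cc1>>COc1ccc([C:7][O:2][Si:1](C)(C)C)cc1`. As drawn, from left to right, this step is a 1,2-shift of silicon from carbon to oxygen in an acylsilane.

Si1-O2 is the new bond on the product side, and Si1-C7 is the bond that is gone. C7-O2 drops to a single bond. On the left, C7 is a carbonyl carbon: it has a double bond to O2, a bond to the aromatic ring on one side and a bond to Si1 on the other. Si1 holds three methyl groups, and with C7 that gives it four carbon neighbours. The ring is a benzene ring with two substituents opposite each other, the methoxy group and C7. Neither side of the drawing carries a formal charge. On the right, the molecule is a carbene with a silyl ether oxygen on the carbene carbon. C7 has two neighbours, the ring carbon and O2, and carries no hydrogen. O2 ends the chain on the left, with C7 as its one partner; on the right it stands as a bridge between C7 and Si1, in a carbon-oxygen-silicon chain. Si1 now has O2 and the three methyl groups as its four neighbours.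

Only the level of the energy changes: the geometries are those of B3LYP-D3(BJ)/def2-SVP; reaction energies are differences between the reactant and the product, each at its lowest located minimum; the comparison is of electronic energies in the gas phase. This step's reaction energy reads 27.6 kcal/mol at B3LYP-D3(BJ)/def2-SVP and 21.1 kcal/mol at ωB97M-V/def2-TZVP: a shift of -6.5 kcal/mol. For this class (105 counted steps), the same change of level shifts the reaction energy by -6.6 kcal/mol in the median, by -6.9 kcal/mol to -6.3 kcal/mol in eight of ten; among those counted, this step lies inside that span. For a further step in this class, the estimate of the reaction energy at ωB97M-V/def2-TZVP is the value at B3LYP-D3(BJ)/def2-SVP less 6.6 kcal/mol; the margin is 0.3 kcal/mol, that span's farthest reach from its median; what the margin covers is the shift's spread among the counted steps, not the error of either level. Applied to this step, the rule turns 27.6 kcal/mol into 21.0 kcal/mol (less 6.6 kcal/mol); the value computed at ωB97M-V/def2-TZVP is 21.1 kcal/mol, a gap of 0.1 kcal/mol, inside the margin.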